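The forecaster could see the two drawn molecules, the list of bonds that change and the question asked; no computed energy, length or bond order was available to it. What the drawings show is quickly told: partner A is `N#CC[N:5]=[N+:4]=[N-:9]`, which bears N4, N5 and N9, and partner B is `C[C:7]1=[CH:3]C1`, which bears C3 and C7. In partner A three nitrogen atoms stand in a chain, N5 bearing the cyanomethyl group, N4 in the middle with a formal positive charge, and N9 at the end with a formal negative charge. Partner B is a ring of three carbon atoms whose double bond joins C7, which bears the methyl group, to C3, which bears a hydrogen atom. In the product `C[C@:7]12C[C@H:3]1[N:9]=[N:4][N:5]2CC#N` the bonds N5-C7 and N9-C3 are new, so a second ring has been closed onto the small carbon ring.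

From these structures the forecaster reasoned that both new bonds would form in one step. It reasoned that the small ring would release energy as C7 and C3 moved toward four-fold bonding, so that the barrier should be low. The cyanomethyl group was thought to pull down the orbitals of the nitrogen chain, and the forecaster judged that the leading orbital interaction would run from the double bond to that chain. For the geometry, the forecaster argued that N5 and C7 would be the less accessible ends, each carrying a substituent. It expected the terminal nitrogen and the unsubstituted carbon to approach more closely, and it expected the other pair to stay further apart. A low barrier and a saddle point close in shape to the starting molecules should go along, the forecaster thought, with an early transition state.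

The geometry comes before any energy. At the optimised saddle point the reacting atoms form a ring of five atoms, and the structure has a single imaginary frequency of 384i cm-1. The substituted ends are taken up to begin with, where the calculation places N5-C7 at 2.31 Å at the transition state. On that distance, the forecast of 2.35 Å for N5-C7 is 0.04 Å longer than the calculated value and counts as a hit. The unsubstituted ends stand opposite, and the same structure has N9-C3 at 2.22 Å. The forecast of 2.15 Å for N9-C3 is 0.07 Å shorter than the calculated value and counts as a hit.

How much bonding these distances carry is a matter of bond orders, and for these charges are IAO charges and bond orders are Wiberg bond orders in the IAO basis, at B3LYP-D3(BJ)/def2-SVP. Across the two gaps the analysis finds a bond order of 0.22 for N5-C7 at the transition state and a bond order of 0.28 for N9-C3. Within partner B the former double bond shows a bond order of 1.59 for C7-C3. Expressed as progress, the two forming bonds have made 24% of their change in bond order on average. As to the place of the saddle point on the path, the blind forecast that the transition state would be early holds: the saddle point is early.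

The orbital energies of the free partners can be set side by side: the gap from the HOMO of partner B to the LUMO of partner A at B3LYP-D3(BJ)/def2-SVP, 5.0 eV, is smaller than the gap from the HOMO of partner A to the LUMO of partner B at B3LYP-D3(BJ)/def2-SVP, 8.3 eV. At the saddle point, partner A has taken up 0.06 e of charge at the transition state.

The energies remain, and their convention must be fixed beforehand: the level is ωB97M-V/def2-TZVP//B3LYP-D3(BJ)/def2-SVP in the gas phase and the energies are given in electronic energy, unless something else is named; a barrier is counted from the complex of the two partners. The whole step has a -52.3 kcal/mol reaction energy in electronic energy between the minima at the two ends of the path at ωB97M-V/def2-TZVP//B3LYP-D3(BJ)/def2-SVP in the gas phase. The height of the saddle point depends on the functional, as two other methods on the same geometries illustrate. One of them yields a 13.4 kcal/mol barrier in electronic energy above the complex of the two partners at PBE0-D3(BJ)/def2-SVP//B3LYP-D3(BJ)/def2-SVP in the gas phase. Another yields a 19.3 kcal/mol barrier in electronic energy above the complex of the two partners at ωB97X-D/def2-TZVP//B3LYP-D3(BJ)/def2-SVP in the gas phase. The reference method of this account returns a 17.8 kcal/mol barrier in electronic energy above the complex of the two partners at ωB97M-V/def2-TZVP//B3LYP-D3(BJ)/def2-SVP in the gas phase. Against that figure, the blind forecast of 10.0 kcal/mol for the barrier in electronic energy above the complex of the two partners at ωB97M-V/def2-TZVP//B3LYP-D3(BJ)/def2-SVP in the gas phase lies 7.8 kcal/mol under the calculated value.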